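`COC(=O)c1ccc([C@:2]2(C(F)(F)F)[CH2:7][C:6](=O)[O:9]2)cc1`

Let us start with what is on the board. The reactant holds a four-membered ring with one oxygen in it. C2 carries a trifluoromethyl group and an aryl ring with a methyl ester on it, and it is bonded to O9 and to the methylene carbon C7. C6 is the carbonyl carbon, bonded to C7 and O9.

Here is the step as drawn: `COC(=O)c1ccc([C@:2]2(C(F)(F)F)[CH2:7][C:6](=O)[O:9]2)cc1>>COC(=O)c1ccc([C:2](C(F)(F)F)=[O:9])cc1.O=[C:6]=[CH2:7]`. The step drawn here, read from left to right, is a [2+2] cycloreversion of a beta-lactone to a ketene and a carbonyl compound. C7-C2 and O9-C6 break. C2-O9 rises to a double bond, and C7-C6 rises to a double bond.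

What should this cost? The forecaster reasoned that the trifluoromethyl group and the ester-bearing ring would resist positive charge at C2. The forecaster thought that the ketene and the trifluoromethyl ketone would be poor products. The forecaster assumed that opening the ring would release too little energy to pay for them, so the reaction should run uphill. The forecaster pictured a distorted and partly charge-separated transition state with no solvent around it, so the barrier should stand above the reaction energy.

Now we need a convention for the count: what follows is electronic energy at ωB97M-V/def2-TZVP on geometries from B3LYP-D3(BJ)/def2-SVP in the gas phase wherever nothing else is named, with each barrier counted from the reactant at its lowest located minimum. The saddle point carries a barrier of 58.4 kcal/mol in electronic energy above the reactant at its lowest located minimum at ωB97M-V/def2-TZVP//B3LYP-D3(BJ)/def2-SVP in the gas phase. The blind forecast of 52.0 kcal/mol for the barrier in electronic energy above the reactant at its lowest located minimum at ωB97M-V/def2-TZVP//B3LYP-D3(BJ)/def2-SVP in the gas phase was 6.4 kcal/mol too low.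

The path has a starting point of its own, and from it the calculation gives a barrier of 58.5 kcal/mol in electronic energy above the minimum at the reactant end of the path at ωB97M-V/def2-TZVP//B3LYP-D3(BJ)/def2-SVP in the gas phase.

Next we keep the geometries and turn to the level of theory: the barrier in electronic energy above the reactant at its lowest located minimum in the gas phase, always with the saddle point and the minima on both sides as optimised at B3LYP-D3(BJ)/def2-SVP, comes to 53.1 kcal/mol at B3LYP-D3(BJ)/def2-SVP, 56.9 kcal/mol at PBE0-D3(BJ)/def2-TZVP, 59.8 kcal/mol at ωB97X-D/6-311+G(d,p) and 58.4 kcal/mol at ωB97M-V/def2-TZVP. Measured against the level of the geometries, going from B3LYP-D3(BJ)/def2-SVP to PBE0-D3(BJ)/def2-TZVP//B3LYP-D3(BJ)/def2-SVP, in electronic energy in the gas phase, raises the barrier, counted from the reactant at its lowest located minimum, by 3.8 kcal/mol. In the same comparison, going from B3LYP-D3(BJ)/def2-SVP to ωB97X-D/6-311+G(d,p)//B3LYP-D3(BJ)/def2-SVP, in electronic energy in the gas phase, raises the barrier, counted from the reactant at its lowest located minimum, by 6.7 kcal/mol.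

Last, we put a continuum around the molecule. With the first model, going from the gas phase to a conductor-like polarizable continuum model of acetonitrile at B3LYP-D3(BJ)/def2-SVP, in electronic energy, raises the barrier, counted from the reactant at its lowest located minimum, by 2.1 kcal/mol. With the second, going from the gas phase to the SMD (solvation model based on density) continuum model of acetonitrile at B3LYP-D3(BJ)/def2-SVP, in electronic energy, raises the barrier, counted from the reactant at its lowest located minimum, by 2.8 kcal/mol. With the third, going from the gas phase to a conductor-like polarizable continuum model of toluene at B3LYP-D3(BJ)/def2-SVP, in electronic energy, raises the barrier, counted from the reactant at its lowest located minimum, by 1.2 kcal/mol. With the fourth, going from the gas phase to the SMD (solvation model based on density) continuum model of toluene at B3LYP-D3(BJ)/def2-SVP, in electronic energy, raises the barrier, counted from the reactant at its lowest located minimum, by 1.5 kcal/mol.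

Where does the step lead? The path shows a 28.6 kcal/mol reaction energy in electronic energy between the minima at the two ends of the path at ωB97M-V/def2-TZVP//B3LYP-D3(BJ)/def2-SVP in the gas phase. We also note a 25.4 kcal/mol reaction energy in electronic energy between the minima at the two ends of the path at B3LYP-D3(BJ)/def2-SVP in the gas phase. The two sides show a 32.6 kcal/mol reaction energy in electronic energy between the separate, relaxed molecules of the two sides at ωB97M-V/def2-TZVP//B3LYP-D3(BJ)/def2-SVP in the gas phase. The blind forecast of 18.0 kcal/mol for the reaction energy in electronic energy between the separate, relaxed molecules of the two sides at ωB97M-V/def2-TZVP//B3LYP-D3(BJ)/def2-SVP in the gas phase was 14.6 kcal/mol too low.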